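Which bonds have to be made and broken in `C[C:6](/C=[C:3](/C)[C:5](=O)[NH2:7])=[O:9]>>C[C:6]1([OH:9])C=[C:3]1C.O=[C:5]=[NH:7]`, and what barrier does this step carry?

A carbon-carbon bond forms, a hydrogen-oxygen bond forms, a carbon-carbon bond breaks, a hydrogen-nitrogen bond breaks, a carbon-nitrogen single bond becomes a double bond and a carbon-oxygen double bond becomes a single bond: this pattern the step shares with the other members of its class, steps that start from one molecule, all from a public data set, all recomputed at one level. The sorting looks at the changing bonds and at which of them share an atom, at nothing beyond in the molecule; the members hold up to 10 non-hydrogen atoms.

The bonds to be made are C6-C3 and O9-H7; the bonds to be broken are C5-C3 and N7-H7. The reactant is a single open-chain molecule that holds a ketone and a primary amide. C6 is the ketone carbon: it bears a methyl group, the double bond to O9 and a link to a carbon with one hydrogen. That carbon is joined by a carbon-carbon double bond to C3, which bears a second methyl group and C5. C5 is the amide carbon, with its own carbonyl oxygen and a single bond to N7, and N7 carries H7 and one further hydrogen. N7-C5 rises to a double bond, and C6-O9 drops to a single bond. At the saddle point, C6, C3, C5, N7, H7 and O9 form a ring of six reacting atoms. One product is a cyclopropene: the new C6-C3 bond closes its three-membered carbon ring, and C6 now bears a hydroxyl group made of O9 and the former H7. The other product is isocyanic acid, in which C5 is doubly bonded to both its oxygen and N7.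

In this class one molecule passes through the saddle point; level, geometries and harmonic frequencies: B3LYP-D3(BJ)/def2-SVP; an ideal gas, 298.15 K, 1 atm; barriers count from the minimum at the reactant end of the path. From electronic to Gibbs free energy a barrier adds three changes: zero-point energy, thermal enthalpy, and entropy times minus the temperature. A correction of -2.3 kcal/mol leads from this step's barrier of 85.6 kcal/mol in electronic energy to 83.3 kcal/mol in free energy. Among 53 steps of this class the correction runs from -3.8 kcal/mol to -1.2 kcal/mol in four cases of five, with -2.5 kcal/mol as its median; the step told here lies inside that range. An estimate for a further step of the class: its electronic barrier with 2.5 kcal/mol taken off, give or take 1.3 kcal/mol; at least four counted steps in five bear that out. Checked on this step itself: 83.1 kcal/mol from the rule, 83.3 kcal/mol from the calculation, a distance of 0.2 kcal/mol, inside the margin.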